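On the left of `C[O:1][C@@:2]1(CC2CC2)[N:4]=[N:9]1>>C[O:1][C:2]CC1CC1.[N:4]#[N:9]`, the carbon C2 carries a methoxy group through O1 and a methylene group that leads on to a cyclopropyl ring. As drawn, from left to right, this step is a loss of dinitrogen from a diazirine to a carbene. The reactant `C[O:1][C:2]1(CC2CC2)[N:4]=[N:9]1` holds a three-membered ring of C2, N4 and N9, with a double bond between the two nitrogens. N4 and N9 carry no further group, and C2 has four neighbours: O1, the methylene carbon, N4 and N9. Two bonds break, C2-N4 and C2-N9, and the drawing shows no new bond between separate atoms. Two molecules stand on the product side. One is `[N:4]#[N:9]`, dinitrogen, in which N4-N9 rises to a triple bond. The other is the carbene `C[O:1][C:2]CC1CC1`, whose C2 has two neighbours, O1 and the methylene carbon.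

Both levels are run on one set of geometries, from B3LYP-D3(BJ)/def2-SVP; all energies are electronic energies in the gas phase; a reaction energy is the difference between the separate, relaxed molecules of the two sides. This step's reaction energy is 4.5 kcal/mol at B3LYP-D3(BJ)/def2-SVP and -1.8 kcal/mol at ωB97M-V/def2-TZVP; that is a shift of -6.3 kcal/mol; so the reaction energy changes sign with the level. Within the class, over 107 counted steps, the same change of level shifts the reaction energy by -6.2 kcal/mol in the median, by -6.8 kcal/mol to -5.3 kcal/mol in eight of ten; this step, one of those counted, lies inside that span. For a further step of this class, take 6.2 kcal/mol off its reaction energy at B3LYP-D3(BJ)/def2-SVP to estimate the one at ωB97M-V/def2-TZVP; 0.9 kcal/mol is the margin, that span's farthest reach from its median; such a margin covers the move from one level to the other and says nothing of the error left at the second. Worked on this step, 4.5 kcal/mol less 6.2 kcal/mol makes -1.7 kcal/mol; at ωB97M-V/def2-TZVP the calculation gives -1.8 kcal/mol; the two values lie 0.1 kcal/mol apart, inside the margin.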